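`C/[CH:3]=[CH:2]/[CH:1]=[CH:6]/Cl.c1coc([CH:5]=[O:8])n1`

What does swapping the chloro group on C6 for a methoxymethyl group do to this ring closure?

Start with what stays the same. Both reactions use the aldehyde `[O:8]=[CH:5]c1ncco1`, whose C5 and O8 are joined by a double bond. Both also use a diene whose four chain carbons run C3, C2, C1, C6, with a methyl group on C3. The chloro member is drawn here: `C/[CH:3]=[CH:2]/[CH:1]=[CH:6]/Cl.c1coc([CH:5]=[O:8])n1>>C[C@H:3]1[CH:2]=[CH:1][C@@H:6](Cl)[C@@H:5](c2ncco2)[O:8]1`. Two bonds form in the same step, C6-C5 and C3-O8, and they close a ring of six atoms: O8, C3, C2, C1, C6 and C5. C1-C2 rises to a double bond, while C6-C1, C2-C3 and C5-O8 drop to single bonds.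

One thing differs, the group on C6: chloro in `C/[CH:3]=[CH:2]/[CH:1]=[CH:6]/Cl`, methoxymethyl in `C/[CH:3]=[CH:2]/[CH:1]=[CH:6]/COC`. C6 gains a bond in this step, and the change therefore sits directly on a reacting atom. That leaves three questions. What happens to the barrier? How far has each new bond come at the transition state? Where does each reaction end?

Take the barrier to begin with. What follows is electronic energy at ωB97M-V/def2-TZVP on geometries from B3LYP-D3(BJ)/def2-SVP in the gas phase, with each barrier counted from the separated molecules, wherever nothing else is named. From the chloro member to the methoxymethyl member the barrier in electronic energy above the separated molecules at ωB97M-V/def2-TZVP//B3LYP-D3(BJ)/def2-SVP in the gas phase goes down by 3.5 kcal/mol, from 20.6 kcal/mol to 17.1 kcal/mol.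

Now the transition states. The bond to ask about next is C6-C5, on the atom that carries the changed group. Then comes C3-O8, at the other end of the chain, on the carbon with the methyl group. The bond orders are of Wiberg's kind, in the IAO basis, at B3LYP-D3(BJ)/def2-SVP. C6-C5 and C3-O8 are about equally far along at the transition state of the chloro member. Setting the two members side by side, the two members are about the same in the mean share of their change in bond order that the two forming bonds have made, the share of its change in bond order that C6-C5 has made, the share of its change in bond order that C3-O8 has made and the synchronicity, all at the transition state. As for the position along the path, the transition state is central in both members.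

And where does each reaction end? The reaction energy in electronic energy between the separate, relaxed molecules of the two sides at ωB97M-V/def2-TZVP//B3LYP-D3(BJ)/def2-SVP in the gas phase for the methoxymethyl member, -29.0 kcal/mol, is lower than that for the chloro member, -27.7 kcal/mol.

One further pair of barriers remains: the barrier in electronic energy above the separated molecules at B3LYP-D3(BJ)/def2-SVP in the gas phase for the methoxymethyl member, 12.0 kcal/mol, is lower than that for the chloro member, 15.8 kcal/mol.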